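What happens in `COC(OC)[C@@H:8]1[CH2:1][CH:7]=[N:6]1>>COC(OC)/[CH:8]=[N:6]/[CH:7]=[CH2:1]`, and how high is the barrier?

Start with the drawing and take the groups one at a time. C8 carries a dimethoxymethyl group, which is a carbon with two methoxy groups and one hydrogen, and C8 also holds one hydrogen of its own. C1, its neighbour, is a methylene carbon with two hydrogens. C7 carries one hydrogen and is doubly bonded to N6, and N6 carries no hydrogen. The one substituent on the skeleton therefore stands on C8.

The reactant is a four-membered ring with one nitrogen in it. Walk round it: C8 is bonded to C1, C1 to C7, C7 to N6, and N6 back to C8. Three of these links are single, and C7-N6 is double.

Now look at the right-hand side of the arrow. The product has no ring. Its skeleton is an open chain of four atoms, C1, C7, N6 and C8 in that order, with C1 as a methylene end and C8 as the end that bears the dimethoxymethyl group. C1 and C8 were neighbours in the ring and now stand at opposite ends of the chain, so C1-C8 breaks. C1-C7 rises to a double bond. N6-C8 rises to a double bond. C7-N6 drops to a single bond. Every bond of the ring thus changes in this one step, and the two double bonds of the product are joined by C7-N6.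

The hydrogens stay where they are: two on C1, one on C7, one on C8. C8 is drawn as a stereocentre on the left, and on the right it is a doubly bonded carbon, so that stereocentre is lost.

That leaves the height of the barrier.

Each number in a solvent rests on single points at the gas-phase geometries, in electronic energy at B3LYP-D3(BJ)/def2-SVP, and is set against the gas phase; the barrier is counted from the minimum at the reactant end of the path; up to 0.5 kcal/mol counts as about the same. For this ring opening, the calculation finds a barrier of 33.1 kcal/mol in the gas phase. For acetonitrile, the conductor-like model raises the barrier by 0.3 kcal/mol; SMD raises it by 1.1 kcal/mol: the first counts as about the same as in the gas phase. For toluene, the conductor-like model raises the barrier by 0.1 kcal/mol; SMD raises it by 0.9 kcal/mol: the first counts as about the same as in the gas phase. Acetonitrile and toluene leave the barrier about where the other does, 0.2 kcal/mol apart, both in the conductor-like model. The charges are IAO charges. As drawn, the labelled atoms are C1, the methylene carbon; C7, the carbon doubly bonded to nitrogen in the ring; N6, the ring nitrogen; and C8, the carbon bearing the dimethoxymethyl group: C1-C8 breaks, C1-C7 rises to a double bond, N6-C8 rises to a double bond, and C7-N6 drops to a single bond. At the transition state the labelled atoms bear about as much charge, signs aside, as at the reactant end of the path. Take 100 steps computed alike whose labelled atoms bear about as much charge, signs aside, at the transition state: acetonitrile in the conductor-like model lowers the barrier in 48 of them, leaves it about the same in 35 and raises it in 17; this step is among the 35 with about the same barrier; in SMD acetonitrile raises this step's barrier.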